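`COC(=O)C[N+:6]([B-:3](F)(F)[CH2:1][CH:5]=[CH2:7])=[CH2:4]>>COC(=O)C[N:6]([B:3](F)F)[CH2:4][CH2:7][CH:5]=[CH2:1]`

`CCC[N+:6]([B-:3](F)(F)[CH2:1][CH:5]=[CH2:7])=[CH2:4]>>CCC[N:6]([B:3](F)F)[CH2:4][CH2:7][CH:5]=[CH2:1]`

Each of the two reactions drawn here, read from left to right, is a transfer of the allyl group from boron to the imine carbon within the adduct of an allylborane with an imine, over a ring of six, giving an aminoborane.

The one change between the two structures is the group on N6: the (methoxycarbonyl)methyl member has a methylene carrying a methyl ester there, and the propyl member has a straight three-carbon chain. This group sits directly on N6, an atom of the reacting ring, and its own bonds stay as drawn in both reactions. The rest of the two reactants is drawn alike. Each reactant is an overall neutral molecule with two formal charges: N6 is positive and double-bonded to the methylene carbon C4, and its neighbour B3 is negative. B3 also holds two fluorines and the allyl group, attached through C1, with C5 next along the chain and C7 as the terminal methylene. The reacting ring runs C1, B3, N6, C4, C7, C5. In both members C7-C4 forms and C1-B3 breaks in the same step. C7-C5 drops to a single bond, C5-C1 rises to a double bond, and N6-C4 drops to a single bond. Each product has no formal charges: N6 carries its group, B3 with both fluorines, and C4, and the chain C4, C7, C5, C1 ends in a terminal double bond.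

A gap is called only where it is larger than 1.0 kcal/mol; the barriers are given at B3LYP-D3(BJ)/def2-SVP, in the gas phase, all of them; each structure is optimised at B3LYP-D3(BJ)/def2-SVP, and the harmonic frequencies are computed on it at the same level; for either member a barrier is the height above the reactant at its lowest located minimum; for the free energies every molecule counts as an ideal gas at 1 atm and 298.15 K.

In electronic energy the calculation gives 4.4 kcal/mol for the (methoxycarbonyl)methyl member and 5.8 kcal/mol for the propyl member; the gap is 1.4 kcal/mol, and the lower barrier is the (methoxycarbonyl)methyl member's.

In free energy, the (methoxycarbonyl)methyl member has a barrier of 6.0 kcal/mol and the propyl member one of 7.4 kcal/mol; the (methoxycarbonyl)methyl member's is the lower by 1.4 kcal/mol.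

Between electronic energy and free energy the two barriers move by +1.6 kcal/mol (the (methoxycarbonyl)methyl member) and +1.6 kcal/mol (the propyl member): taken as the propyl member's barrier less the (methoxycarbonyl)methyl member's, the gap is +1.4 kcal/mol before the change and after, the same to the tenth.

Over 182 counted pairs, made of 134 reactions of this class, the sizes of the moves have these medians: 1.6 kcal/mol for a barrier, 0.3 kcal/mol for a gap; for eight of ten gaps the move is 0.6 kcal/mol or less; where the gap is called in electronic energy, in 117 pairs, the order holds in free energy in 106, turns in none and is too close to call in 11; this pair is among those counted.

As for a further pair of this class, what the gap is in electronic energy serves as the estimate in free energy, and eight of ten stay within 0.6 kcal/mol of that; a barrier by itself moves by 1.6 kcal/mol in the median, at least twice as far as a gap (0.3 kcal/mol); how true the harmonic treatment is lies outside these numbers.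

Here the gap moves by 0.0 kcal/mol, which is within the allowance of 0.6 kcal/mol; the pair's order holds: the (methoxycarbonyl)methyl member has the lower barrier in electronic energy and in free energy.

How often such an estimate holds was counted on some computed cases of the class; for further cases it may hold less often.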